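Let us start at the left of the board with `CCOc1ccc[c:3]([O:2][C:1](SC)=[S:8])c1`. Ring carbon C3 carries O2, and O2 leads on to C1. C1 also bears the methylthio group and a double bond to S8. Meta to C3, the ring carries an ethoxy group. On the right we write `CCOc1ccc[c:3]([S:8][C:1](SC)=[O:2])c1`. The ethoxy group and the methylthio group stay where they were, while C3 now carries S8, and S8 leads on to C1, which has a double bond to O2.

Reading across, the C3-O2 bond breaks and the C3-S8 bond forms. As drawn, O2-C1 rises to a double bond and C1-S8 drops to a single bond.

The step drawn here, read from left to right, is a 1,3 shift of an aryl group from oxygen to sulfur in O-aryl thiono compounds.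

So we have two questions on the board. How high is the saddle point between these two structures? And when somebody says "the barrier", is that one fixed number, or does it depend on what we choose to compute it with?

We have to pin down our terms before we can write anything beside the arrow. Here the level is ωB97M-V/def2-TZVP//B3LYP-D3(BJ)/def2-SVP in the gas phase, energies are told in electronic energy and a barrier is measured from the reactant at its lowest located minimum, save where something else is named.

For our saddle point, the calculation gives a barrier that comes to 42.4 kcal/mol above the reactant at its lowest located minimum, in electronic energy at ωB97M-V/def2-TZVP//B3LYP-D3(BJ)/def2-SVP in the gas phase.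

Now let us leave the atoms exactly where they are and change only the method applied to them. Keeping the structures of the saddle point and of the minima on both sides as B3LYP-D3(BJ)/def2-SVP gave them, the barrier in electronic energy above the reactant at its lowest located minimum in the gas phase is 41.5 kcal/mol at B3LYP-D3(BJ)/def2-SVP, 38.7 kcal/mol at B3LYP-D3(BJ)/def2-TZVP, 44.5 kcal/mol at M06-2X/6-311+G(d,p) and 42.4 kcal/mol at ωB97M-V/def2-TZVP.

We can also write two of these as arrows starting from the method that produced the geometries. In electronic energy in the gas phase, the change from B3LYP-D3(BJ)/def2-SVP to B3LYP-D3(BJ)/def2-TZVP//B3LYP-D3(BJ)/def2-SVP lowers the barrier, counted from the reactant at its lowest located minimum, by 2.8 kcal/mol. In electronic energy in the gas phase, the change from B3LYP-D3(BJ)/def2-SVP to M06-2X/6-311+G(d,p)//B3LYP-D3(BJ)/def2-SVP raises the barrier, counted from the reactant at its lowest located minimum, by 3.0 kcal/mol.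

That leaves the right-hand end of the board: where does the step lead?

The step ends with a reaction energy that comes to -14.4 kcal/mol between the minima at the two ends of the path, in electronic energy at B3LYP-D3(BJ)/def2-SVP in the gas phase.

It also ends with a reaction energy that comes to -15.5 kcal/mol between the minima at the two ends of the path, in electronic energy at ωB97M-V/def2-TZVP//B3LYP-D3(BJ)/def2-SVP in the gas phase.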